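How high is the barrier in `C#CCOc1ccc(-c2cc(-c3ccccc3OC[C:8]#[CH:6])nc(-c3ccccc3)n2)cc1.C1CCC([N:1]=[N+:2]=[N-:7])CC1>>C#CCOc1ccc(-c2cc(-c3ccccc3OC[c:8]3[cH:6][n:1](C4CCCCC4)[n:2][n:7]3)nc(-c3ccccc3)n2)cc1`, and how long are C6-N1 and C8-N7 at its transition state?

The forecaster pictured a single event in which both new bonds would grow together. The forecaster had the drawings, the changing bonds, the method and what was asked, and no number. Before we follow its reasoning, read the labels with care. The substrate has two propargyl ether groups, and the labels mark the one that reacts. C6 is the terminal alkyne carbon and C8 the internal one, while N1 carries the cyclohexyl ring and N7 is the far end of the azide.

The forecaster judged the alkyne unactivated. It reasoned that the ether oxygen would withdraw slightly through the methylene group and offer no conjugation. The forecaster argued that the pyrimidine and aryl groups would lie too far away to act directly on the reacting carbons. The cyclohexyl group was thought to be a simple, mildly donating alkyl group. The forecaster expected the barrier to be dominated by the cost of bending the azide and the alkyne, with little polar stabilisation to offset it.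

For the lengths, the forecaster reasoned that the cyclohexyl group on N1 would meet only the hydrogen-bearing carbon C6, and that this approach would meet little obstruction. It reasoned that C8 would be the harder carbon to reach because of its substituent, so C8-N7 should be the longer of the two bonds at the transition state.

In kind, the step is a cycloaddition of an azide to a terminal alkyne that gives the 1,4-triazole.

Both geometries and energies were taken from a neural network potential named OrbMol v2. The potential approximates ωB97M-V/def2-TZVPD. A small network trained on related steps at the potential's target DFT level corrected both geometries and energies.

Barriers are counted from the complex of both partners, as gas-phase electronic energy.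

The step as a whole comes with a -74.8 kcal/mol reaction energy, between the path's two minima. On your first question, the calculation arrives at a 21.6 kcal/mol barrier, and the blind guess of 21.0 kcal/mol for the barrier ended up 0.6 kcal/mol too low. The barrier starts from a single conformer and arrangement of the partners, and a lower one may exist.

Now to your second question. GFN2-xTB provided both the charges and the Wiberg bond orders. The alkyne unit comes with a C8-C6 bond order of 2.59 at the transition state, and the azide unit with an N1-N2 bond order of 1.50 and an N2-N7 bond order of 2.04. The two new bonds carry a C6-N1 bond order of 0.26 and a C8-N7 bond order of 0.27. In the product ring, the same atoms stand at a C6-N1 distance of 1.35 Å in the path's last minimum and a C8-N7 distance of 1.36 Å at the path's end.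

Back at the saddle point, the optimised structure shows C6-N1 of length 2.14 Å in the transition state; the forecast of 2.16 Å for C6-N1 was 0.02 Å too long. Its partner stands at a C8-N7 distance of 2.12 Å at the saddle. The guess of 2.24 Å for C8-N7 proved 0.12 Å too long.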